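Bonds to make and bonds to cut back, by label, in `Cl[C:3]#[N+:7][O-:6].FC(F)(F)/[N:1]=[CH:4]/c1ccccc1>>FC(F)(F)[N:1]1[C:3](Cl)=[N:7][O:6][C@@H:4]1c1ccccc1`: C3-N1 and O6-C4 are new, C3-N7 goes from triple to double as drawn, and N1-C4 drops to a single bond. As drawn, from left to right, this step is a 1,3-dipolar cycloaddition of a nitrile oxide to an imine.

Note to self, the nitrile oxide: a chain of three heavy atoms, C3, N7, O6, with a carbon end and an oxygen end. C3 carries a chlorine and has its triple bond to N7. N7 bears the formal plus charge, O6 the formal minus charge, and the molecule as a whole is neutral.

The imine: N1 and C4 are joined by a double bond. N1 bears the trifluoromethyl group. C4 bears one hydrogen and a phenyl ring, attached directly. Neither the phenyl ring nor the trifluoromethyl group has a bond that changes as drawn, and the chlorine stays on C3.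

Pairing the ends: the chain has two ends and the double bond has two ends, and of the two ways to match them, the drawing has this one. The carbon end of the chain, C3, goes to the imine nitrogen N1. The oxygen end, O6, goes to the imine carbon C4. Two molecules become one.

New in the product is a five-membered ring, running N1, C3, N7, O6, C4. The drawn charges on N7 and O6 are gone. N1 now has three single bonds, to C3, to C4 and to the trifluoromethyl carbon. C4 is now a stereocentre carrying O6, N1, hydrogen and phenyl, drawn with one defined configuration.

B3LYP-D3(BJ)/def2-SVP for energies, geometries and harmonic frequencies alike, ideal gases at 298.15 K and 1 atm each; in this class two molecules meet at the saddle point, and barriers count from the separated molecules. The Gibbs free energy of activation is the electronic barrier plus the changes in zero-point energy and thermal enthalpy, plus the entropy term, which is minus the temperature times the change in entropy. 3.8 kcal/mol in electronic energy, 18.3 kcal/mol in free energy: a correction of +14.5 kcal/mol. The entropy term alone comes to +14.8 kcal/mol: at the saddle point two molecules move as one unit, and free motion has turned into vibration. 57 reactions of the class are counted: their median correction is +13.4 kcal/mol, and four of five run from +11.7 kcal/mol to +14.5 kcal/mol; here it lies at the upper end of that range. A margin of 1.7 kcal/mol around the electronic barrier plus 13.4 kcal/mol took in at least four in five of these reactions: keep it for a further reaction. Here: 3.8 kcal/mol plus 13.4 kcal/mol makes 17.2 kcal/mol, against 18.3 kcal/mol computed: 1.1 kcal/mol apart, inside the margin.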